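`C[S:3]Cc1c(F)c(F)c(F)c(F)c1F.CC(=O)[CH2:5][Br:7]`

S3-C5 is the new bond and C5-Br7 is lost in `C[S:3]Cc1c(F)c(F)c(F)c(F)c1F.CC(=O)[CH2:5][Br:7]>>CC(=O)[CH2:5][S@+:3](C)Cc1c(F)c(F)c(F)c(F)c1F.[Br-:7]`. The step drawn here, read from left to right, is a bimolecular alkylation of a sulfide by an alkyl halide to a sulfonium salt.

On the left, S3 carries a methyl group and a methylene bonded to a benzene ring with five fluorine atoms. C5 is a methylene with a carbonyl carbon on one side and Br7 on the other. On the right, S3 holds three carbons and a formal positive charge, and Br7 stands alone as bromide with a formal negative charge. Two neutral molecules go in and two charged species come out.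

Anyone planning this step wants to know how high the climb is from the two separate molecules to the saddle point. How far does that figure move from one kind of energy to the next? And where does the step end up?

Energies are given in electronic energy at ωB97M-V/def2-TZVP//B3LYP-D3(BJ)/ma-def2-SVP (with p functions on hydrogen) in a conductor-like polarizable continuum model of acetonitrile, unless something else is named, and a barrier is counted from the separated molecules; the geometries were optimised in that medium too. Start with the bare number: the calculation gives a barrier in electronic energy above the separated molecules at ωB97M-V/def2-TZVP//B3LYP-D3(BJ)/ma-def2-SVP (with p functions on hydrogen) in a conductor-like polarizable continuum model of acetonitrile that comes to 16.8 kcal/mol. Next on the list comes a barrier in electronic energy with zero-point energy above the separated molecules at ωB97M-V/def2-TZVP//B3LYP-D3(BJ)/ma-def2-SVP (with p functions on hydrogen) in a conductor-like polarizable continuum model of acetonitrile that comes to 17.5 kcal/mol. The stop after that is a barrier in enthalpy above the separated molecules at ωB97M-V/def2-TZVP//B3LYP-D3(BJ)/ma-def2-SVP (with p functions on hydrogen) in a conductor-like polarizable continuum model of acetonitrile that comes to 17.6 kcal/mol. Going from electronic energy to enthalpy at B3LYP-D3(BJ)/ma-def2-SVP (with p functions on hydrogen) in a conductor-like polarizable continuum model of acetonitrile moves the barrier, counted from the separated molecules, by 0.8 kcal/mol, which counts as about the same.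

Free energy is the following stop, and here the saddle point stands at a barrier in free energy (harmonic, 1 atm) above the separated molecules at ωB97M-V/def2-TZVP//B3LYP-D3(BJ)/ma-def2-SVP (with p functions on hydrogen) in a conductor-like polarizable continuum model of acetonitrile that comes to 30.1 kcal/mol. Going from electronic energy to free energy (harmonic, 1 atm) at B3LYP-D3(BJ)/ma-def2-SVP (with p functions on hydrogen) in a conductor-like polarizable continuum model of acetonitrile raises the barrier, counted from the separated molecules, by 13.3 kcal/mol. The low modes get their own treatment in the next figure, a barrier in free energy (low modes after Grimme, 1 atm) above the separated molecules at ωB97M-V/def2-TZVP//B3LYP-D3(BJ)/ma-def2-SVP (with p functions on hydrogen) in a conductor-like polarizable continuum model of acetonitrile that comes to 31.4 kcal/mol.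

A standard state is the fixed concentration of each dissolved species to which a free energy is referred. Changing that reference, the harmonic treatment has a barrier in free energy (harmonic, 1 M) above the separated molecules at ωB97M-V/def2-TZVP//B3LYP-D3(BJ)/ma-def2-SVP (with p functions on hydrogen) in a conductor-like polarizable continuum model of acetonitrile that comes to 28.2 kcal/mol. The low-mode treatment on that same standard state has a barrier in free energy (low modes after Grimme, 1 M) above the separated molecules at ωB97M-V/def2-TZVP//B3LYP-D3(BJ)/ma-def2-SVP (with p functions on hydrogen) in a conductor-like polarizable continuum model of acetonitrile that comes to 29.5 kcal/mol.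

The step ends with a reaction energy of -3.9 kcal/mol in electronic energy between the minima at the two ends of the path at B3LYP-D3(BJ)/ma-def2-SVP (with p functions on hydrogen) in a conductor-like polarizable continuum model of acetonitrile. The calculation also has a reaction energy of -3.6 kcal/mol in electronic energy between the minima at the two ends of the path at ωB97M-V/def2-TZVP//B3LYP-D3(BJ)/ma-def2-SVP (with p functions on hydrogen) in a conductor-like polarizable continuum model of acetonitrile.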